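A: The problem as set. Take `C[C@H:7]([OH:1])[C@H:8](N)[C@H:5](N)O>>C[C@H:7]([C@@H:8](N)[OH:1])[C@H:5](N)O`. How high is the barrier, and what is the reaction energy? The convention: what follows is electronic energy at B3LYP-D3(BJ)/def2-SVP in the gas phase wherever nothing else is named, with each barrier counted from the minimum at the reactant end of the path.

B: Read the structures before anything else. Which bonds are involved?

A: O1 is the hydroxyl oxygen on C7, and C7 also bears the methyl group. C8 carries an amino group, and C5 carries an amino and a hydroxyl group. C7-O1 breaks and C8-O1 forms. C5-C8 breaks and C5-C7 forms. The two groups swap places on neighbouring carbons, and nothing leaves the molecule. The reacting atoms form a ring of four atoms at the transition state.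

B: What would one say about the cost from the drawing alone?

A: The forecaster reasoned that both migrating groups would bridge the two carbons at the midpoint, which should be costly. It thought that the amino group on C8 and the methyl group on C7 would ease the positive character building up there. The forecaster judged the hydroxyl oxygen a poor migrating group, so the cost should go back up.

B: And the geometry?

A: The forecaster pictured the oxygen bridging tightly, so the breaking bond to C7 should be stretched only moderately. The forming carbon-carbon contact was expected to be the longer of the two.

B: Now the computed climb.

A: The optimised saddle point stands on a barrier of 98.0 kcal/mol in electronic energy above the minimum at the reactant end of the path at B3LYP-D3(BJ)/def2-SVP in the gas phase. The blind forecast of 58.0 kcal/mol for the barrier in electronic energy above the minimum at the reactant end of the path at B3LYP-D3(BJ)/def2-SVP in the gas phase lies 40.0 kcal/mol under the calculated value.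

B: What are the four distances there?

A: The structure has C5-C7 at 2.25 Å and C8-O1 at 2.25 Å and C5-C8 at 2.40 Å and C7-O1 at 2.00 Å at the transition state. On the carbon-carbon contact: the forecast of 2.15 Å for C5-C7 is 0.10 Å shorter than the calculated value and counts as a hit. The forecast of 1.95 Å for C7-O1 is 0.05 Å shorter than the calculated value and counts as a hit.

B: How far has each bond gone? Say what is being counted.

A: For that, the bond orders are of Wiberg's kind, in the IAO basis and the charges are IAO charges. Of the breaking bonds, C5-C8 stands at 82% of its change in bond order at the transition state, and C7-O1 stands at 69% of its change in bond order. Of the forming bonds, C5-C7 stands at 33% of its change in bond order, and C8-O1 stands at 15% of its change in bond order.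

B: Does oxygen take up charge on the way?

A: The calculation finds O1 with a charge of -0.56 e at the reactant end of the path and O1 with a charge of -0.78 e at the transition state.

B: Are there any stops along the way?

A: The path has a single stage.

In short: a barrier of 98.0 kcal/mol in electronic energy above the minimum at the reactant end of the path at B3LYP-D3(BJ)/def2-SVP in the gas phase; a reaction energy of -3.6 kcal/mol in electronic energy between the minima at the two ends of the path at B3LYP-D3(BJ)/def2-SVP in the gas phase.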